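Which bonds have to be made and broken here? Take the step as drawn: `CO[c:1]1[cH:2][cH:3]o[cH:4]1.FC(F)[CH:8]=[O:5]>>CO[C:1]1=[CH:2][C@@H:3]2O[C@H:4]1[O:5][C@H:8]2C(F)F`. Two bonds form, C3-C8 and C4-O5. Nothing has to be cut outright, yet the drawing changes elsewhere too. The carbon-oxygen double bond C8-O5 drops to a single bond. C2-C1 rises to a double bond, and C3-C2 and C1-C4 each drop to a single bond. What do you get? The ring oxygen stays bonded to C3 and C4, the methoxy group stays on C1, and the difluoromethyl group stays on C8. C8 and O5 now form a new bridge between C3 and C4.

The step drawn here, read from left to right, is a hetero-Diels-Alder reaction of a diene with a heterodienophile.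

Where do the structures come from? The saddle point and the minima on both sides were optimised at B3LYP-D3(BJ)/def2-SVP, in the gas phase. At the saddle point the reacting atoms form a ring of six atoms, and the shape is exo, with the difluoromethyl group as reference. Every other level you meet today is a single point on those structures. So what do you ask? How high is the barrier at each level? And how far does each single point stand from the level of the optimisation?

Unless something else is named, barriers are counted from the separated molecules and given in electronic energy, in the gas phase, at B3LYP-D3(BJ)/def2-SVP. Start with the optimisation itself, which leaves you with a barrier that comes to 14.6 kcal/mol in electronic energy above the separated molecules at B3LYP-D3(BJ)/def2-SVP in the gas phase. Take the first single point on those structures: it shows a barrier that comes to 20.6 kcal/mol in electronic energy above the separated molecules at B3LYP/def2-SVP//B3LYP-D3(BJ)/def2-SVP in the gas phase. The second single point shows a barrier that comes to 18.2 kcal/mol in electronic energy above the separated molecules at M06-2X/def2-TZVP//B3LYP-D3(BJ)/def2-SVP in the gas phase.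

What about the two ends of the step, the separate molecules and the product? Here the optimisation itself gives a reaction energy that comes to -7.3 kcal/mol in electronic energy between the separate, relaxed molecules of the two sides at B3LYP-D3(BJ)/def2-SVP in the gas phase. The first single point gives a reaction energy that comes to -1.6 kcal/mol in electronic energy between the separate, relaxed molecules of the two sides at B3LYP/def2-SVP//B3LYP-D3(BJ)/def2-SVP in the gas phase. The second gives a reaction energy that comes to -10.1 kcal/mol in electronic energy between the separate, relaxed molecules of the two sides at M06-2X/def2-TZVP//B3LYP-D3(BJ)/def2-SVP in the gas phase.

Now measure each single point against the level of the optimisation, in the same order. Take the first one again. In electronic energy in the gas phase, the change from B3LYP-D3(BJ)/def2-SVP to B3LYP/def2-SVP//B3LYP-D3(BJ)/def2-SVP raises the barrier, counted from the separated molecules, by 6.0 kcal/mol. And the second? In electronic energy in the gas phase, the change from B3LYP-D3(BJ)/def2-SVP to M06-2X/def2-TZVP//B3LYP-D3(BJ)/def2-SVP raises the barrier, counted from the separated molecules, by 3.6 kcal/mol.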